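The bonds to deal with are the ones that change in `C1CC1[C:9](=[CH2:4])[CH2:3][S:1][C:5]#[N:6]>>C1CC1[C:9]([CH2:4][N:6]=[C:5]=[S:1])=[CH2:3]`: N6-C4 has to be made and S1-C3 has to be broken. The step drawn here, read from left to right, is a [3,3]-sigmatropic rearrangement of an allylic cyanate or thiocyanate to an isocyanate or isothiocyanate. The left side is an allylic thiocyanate. S1 is bonded to the methylene carbon C3 and to C5, and C5 carries N6 through a triple bond. C3 is bonded to C9, and C9 is joined by a double bond to the end methylene carbon C4. The right side is an allylic isothiocyanate, in which N6 is bonded to the methylene carbon C4 and to C5, and C5 is double-bonded to both N6 and S1. N6-C4 is the new bond, and S1-C3 is lost. C5-S1 rises to a double bond, and the triple bond N6-C5 becomes a double bond. C3-C9 rises to a double bond, and C9-C4 drops to a single bond. C9 carries a cyclopropyl group, a ring of three carbons. One set of geometries, optimised at B3LYP-D3(BJ)/def2-SVP, serves both levels; all energies are electronic energies in the gas phase; a reaction energy is the difference between the reactant and the product, each at its lowest located minimum. The reaction energy of this step is -12.0 kcal/mol at B3LYP-D3(BJ)/def2-SVP, -4.1 kcal/mol at ωB97M-V/def2-TZVP: a shift of +7.9 kcal/mol. Within the class, over 378 counted steps, the shift has a median of +5.6 kcal/mol, eight of ten from +2.3 kcal/mol to +8.8 kcal/mol; among those counted, this step lies inside that span. Given a further step of the class, add 5.6 kcal/mol to its reaction energy at B3LYP-D3(BJ)/def2-SVP to estimate the one at ωB97M-V/def2-TZVP, give or take 3.3 kcal/mol, as far as that span reaches from the median; what the margin covers is the shift's spread among the counted steps, not the error of either level. This step by the rule: -12.0 kcal/mol plus 5.6 kcal/mol comes to -6.4 kcal/mol, against -4.1 kcal/mol at ωB97M-V/def2-TZVP, a gap of 2.3 kcal/mol, inside the margin.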